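Let us start at the reactant end of the path, with both molecules on the board and every bond as drawn: `Br[C:3]#[N+:8][O-:9].CN(C)[C:6]#[C:7]C>>CN(C)[c:6]1[c:3](Br)[n:8][o:9][c:7]1C`. The step drawn here, read from left to right, is a 1,3-dipolar cycloaddition of a nitrile oxide to an alkyne.

Take the left-hand molecule, `[O-:9][N+:8]#[C:3]Br`. C3 carries the bromine and is drawn with a triple bond to N8; N8 carries the formal positive charge and O9 the formal negative charge. In its partner, `C[C:7]#[C:6]N(C)C`, C6 and C7 share a triple bond, C6 carries the dimethylamino group and C7 carries the methyl group.

Now we read across the arrow. Two bonds form, C3-C6 and O9-C7. Notice which ends pair up: C3 goes to C6, the carbon with the dimethylamino group, and O9 goes to C7, the carbon with the methyl group. The product is a five-membered ring. It takes three atoms from the left-hand molecule, C3, N8 and O9, and two from the right-hand one, C6 and C7. The bromine stays on C3, and neither the bromine nor the dimethylamino nitrogen belongs to the ring. C3-N8 and C6-C7, drawn as triple bonds on the left, are ring bonds on the right, and N8-O9 stands in the ring as well.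

With the atoms sorted out, three questions go on the board: where the transition state lies, how high it stands, and how long the two forming bonds are along the way. Two conventions go up in the corner. Unless something else is named, an energy here is an electronic energy at B3LYP-D3(BJ)/def2-SVP in the gas phase and a barrier is counted from the complex of the two partners. Bond orders are Wiberg bond orders in the IAO basis and charges are IAO charges.

Where on the path does the transition state lie? The transition state comes at 22% of the stretch of the path in which the bonds change. At the transition state the two forming bonds stand, on average, at 19% of their change in bond order; under 40% counts as early and over 60% as late, so it is early; the per cent of the stretch measures something else, the place on the way.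

How high does the climb reach? The calculation gives a 16.7 kcal/mol barrier in electronic energy above the complex of the two partners at B3LYP-D3(BJ)/def2-SVP in the gas phase. Beside it stands a 20.3 kcal/mol barrier in electronic energy above the complex of the two partners at ωB97M-V/def2-TZVP//B3LYP-D3(BJ)/def2-SVP in the gas phase.

On the board we now circle C3 and C6, then O9 and C7. How long are C3-C6 and O9-C7 as the path goes on, and what bond order does each carry? 26% into the stretch of the path in which the bonds change, the electronic energy at B3LYP-D3(BJ)/def2-SVP in the gas phase stands at 16.6 kcal/mol above the complex of the two partners; C3-C6 is 2.44 Å long (bond order 0.24), O9-C7 is 2.16 Å long (0.27).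

And what do C3-C6 and O9-C7 look like further on? 75% into that stretch the energy stands at -31.2 kcal/mol; C3-C6 is 1.87 Å long (bond order 0.82), O9-C7 is 1.54 Å long (0.93).

From the point at 75% of that stretch the energy has 50.4 kcal/mol yet to fall to the minimum at the product end of the path. For the step as a whole, the calculation gives a reaction energy that comes to -81.6 kcal/mol in electronic energy between the minima at the two ends of the path at B3LYP-D3(BJ)/def2-SVP in the gas phase.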